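Three groups stand at the reacting atoms of `CC[n:5]1[n:1][c:9](-c2cccc(C(F)(F)F)c2)[o:6][c:7]1=O>>CC[N-:5][N+:1]#[C:9]c1cccc(C(F)(F)F)c1.O=[C:7]=[O:6]`: an ethyl group on N5, a meta-(trifluoromethyl)phenyl group on C9 and an exocyclic carbonyl oxygen on C7. As drawn, from left to right, this step is a loss of carbon dioxide from a 1,3,4-oxadiazol-2(3H)-one to a nitrile imine. The reactant is built on one five-membered ring, whose atoms run N5, N1, C9, O6, C7 and close back on N5. N5 and N1 are its two adjacent nitrogens, O6 is its one oxygen, and C7 and C9 are its two carbons. C7 stands between N5 and O6, while C9 stands between N1 and O6. Two bonds break, C9-O6 and N5-C7, and these two cuts open the ring at both sides of the unit that holds C7 and O6. That unit, with the carbonyl oxygen, is carbon dioxide, in which C7-O6 rises to a double bond and C7 has the two oxygens as its partners. The other product is an open chain of N5, N1 and C9, with the ethyl group at one end and the aryl group at the other. C9-N1 is drawn there as a triple bond, and the partners of C9 are N1 and the ipso carbon of the aryl group. N1 bears a formal positive charge and N5 a formal negative charge, and the two charges cancel, leaving the chain neutral overall. The partners of N5 are N1 and the methylene carbon of the ethyl group. The barriers told here are electronic energies, all at B3LYP-D3(BJ)/def2-SVP; the structures are the gas-phase ones throughout, and a solvent model is laid on them in single-point calculations; as its zero a barrier has the reactant at its lowest located minimum. This step's barrier stands at 55.4 kcal/mol in the gas phase and at 53.6 kcal/mol in a conductor-like polarizable continuum model of toluene; that makes a shift of -1.8 kcal/mol. Among the steps counted for the class, 111 in all, the barrier shifts by a median of -2.1 kcal/mol, in eight of ten steps by -2.8 kcal/mol to -1.4 kcal/mol; this step, itself counted, lies within that span. Should a further step of the class come up, the barrier in the gas phase less 2.1 kcal/mol serves as the estimate of the one in the conductor-like model of toluene, plus or minus 0.7 kcal/mol, the span's greatest distance from the median; that margin is on the change of medium alone. Carried out on this step, the rule gives 55.4 kcal/mol less 2.1 kcal/mol, that is 53.3 kcal/mol, while the conductor-like model of toluene gives 53.6 kcal/mol, a distance of 0.3 kcal/mol, inside the margin; without the 2.1 kcal/mol of the rule the gap is 1.8 kcal/mol.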